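`N#C[C:3]([CH:9]=[CH2:8])=[CH2:6].O=[N+]([O-])[CH:7]=[CH2:2]`

The question is what happens to the barrier and the transition state of the ring formation from `[CH2:8]=[CH:9][C:3](=[CH2:6])C#N` when the group on C7 of the alkene partner is changed from nitro to dimethylcarbamoyl.

The answer starts from the drawings. In `[CH2:8]=[CH:9][C:3](=[CH2:6])C#N` the cyano group stands on C3, which is bonded to C6 and C9, and the diene has its methylene ends at C6 and C8. The partners are `[CH2:2]=[CH:7][N+](=O)[O-]` and `[CH2:2]=[CH:7]C(=O)N(C)C`. Each has a methylene end at C2, and the varied group sits on C7 itself, an atom that gains a bond. In the nitro member, nitrogen is attached to C7; in the dimethylcarbamoyl member, the carbonyl carbon is. C8-C2 forms and C6-C7 forms, C2-C7, C8-C9 and C3-C6 drop to single bonds, and C9-C3 rises to a double bond. The product ring has six atoms.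

The forecaster reasoned that the cyano group on C3 would weaken the donor ability of the diene, and that the reaction would lean on the pull of the group on C7. The forecaster expected the nitro group to pull strongly on the C7-C2 double bond and to sharply lower the empty orbital of the alkene. The forecaster expected the dimethylcarbamoyl group to be a weak activator, since the amide nitrogen lone pair would feed density back into the carbonyl. The forecaster concluded that the nitro member would have the lower barrier, and that the gap between the two would be clear.

Energies are given in electronic energy at ωB97M-V/def2-TZVP//B3LYP-D3(BJ)/def2-SVP in the gas phase, unless something else is named, and a barrier is counted from the separated molecules. For the order of the two barriers, the blind forecast that the nitro member would have the lower barrier does not hold: the barrier in electronic energy above the separated molecules at ωB97M-V/def2-TZVP//B3LYP-D3(BJ)/def2-SVP in the gas phase for the dimethylcarbamoyl member, 14.7 kcal/mol, is lower than that for the nitro member, 16.7 kcal/mol. The blind forecast of 7.0 kcal/mol for the gap by which the nitro member would lie below the other, both barriers taken in electronic energy above the separated molecules at ωB97M-V/def2-TZVP//B3LYP-D3(BJ)/def2-SVP in the gas phase, came out 9.0 kcal/mol too large. Going from one member to the other, the barrier in electronic energy above the separated molecules at ωB97M-V/def2-TZVP//B3LYP-D3(BJ)/def2-SVP in the gas phase of the nitro member lies 2.0 kcal/mol above that of the dimethylcarbamoyl member.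

The transition states come next, and the bond orders are of Wiberg's kind, in the IAO basis, at B3LYP-D3(BJ)/def2-SVP. The bonds to ask about are the two that form at the group's own atom and at the far end of the partner, C6-C7 and C8-C2. The two members are about the same in the mean share of their change in bond order that the two forming bonds have made, the share of its change in bond order that C8-C2 has made, the share of its change in bond order that C6-C7 has made and the synchronicity, all at the transition state. As for the position of the saddle point on the path, the transition state is early in both members.

The step ends at `N#CC1=CCC[C@H]([N+](=O)[O-])C1` for one member and at `CN(C)C(=O)[C@H]1CCC=C(C#N)C1` for the other. Between the two sides of the step, the reaction energy in electronic energy between the separate, relaxed molecules of the two sides at ωB97M-V/def2-TZVP//B3LYP-D3(BJ)/def2-SVP in the gas phase for the nitro member, -51.4 kcal/mol, is lower than that for the dimethylcarbamoyl member, -49.2 kcal/mol.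

One comparison remains, that of the barriers at the level of the geometries: the barrier in electronic energy above the separated molecules at B3LYP-D3(BJ)/def2-SVP in the gas phase for the dimethylcarbamoyl member, 7.6 kcal/mol, is lower than that for the nitro member, 9.4 kcal/mol.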